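Student: What happens, bond by bond, when this three-membered ring meets the nitrogen of the pyridine?

Tutor: Let us take it slowly, and look at what is drawn on each side: `Fc1cc(F)cc(-c2cccc[n:9]2)c1.[CH2:7]1[O:5][O:8]1>>Fc1cc(F)cc(-c2cccc[n+:9]2[O-:5])c1.[CH2:7]=[O:8]`. N9 is the ring nitrogen of the pyridine, and it carries no group of its own. One ring carbon next to N9 bears a hydrogen, and the other bears a phenyl ring with two fluorine atoms. Each carbon with a fluorine on that phenyl ring is separated by one carbon from the junction between the two rings. The other partner is a three-membered ring with one carbon and two oxygens. C7 is its methylene carbon, with two hydrogens, and it is bonded to both O5 and O8, which are also bonded to each other.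

As drawn, from left to right, this step is an oxidation of a pyridine at nitrogen to its N-oxide by a dioxirane.

Now compare the two sides. N9-O5 is a new bond, O5-O8 breaks and O5-C7 breaks, so O5 leaves its ring and ends up on N9. The drawing puts a formal positive charge on N9 and a formal negative charge on O5. O8-C7 rises to a double bond. The two fluorines and the rest of both aromatic rings are drawn alike on the two sides.

Next we need some ground rules for the numbers. Here the level is B3LYP-D3(BJ)/def2-SVP in the gas phase, energies are told in electronic energy and a barrier is measured from the complex of the two partners, save where something else is named. Charges are IAO charges and bond orders are Wiberg bond orders in the IAO basis.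

Now look at the three bonds around O5. In the calculation, 2% of the way along the stretch of the path in which the bonds change, the electronic energy at B3LYP-D3(BJ)/def2-SVP in the gas phase lies 7.3 kcal/mol above the complex of the two partners; N9-O5 measures 2.21 Å (bond order 0.09), O5-O8 measures 1.56 Å (0.87), O5-C7 measures 1.37 Å (0.96).

Where does the transition state lie on this path? The transition state comes at 42% of the stretch of the path in which the bonds change.

And how high does it stand? The calculation puts the climb at a barrier of 17.1 kcal/mol above the complex of the two partners, in electronic energy at B3LYP-D3(BJ)/def2-SVP in the gas phase. Beside it stands a barrier of 26.5 kcal/mol above the complex of the two partners, in electronic energy at ωB97M-V/def2-TZVP//B3LYP-D3(BJ)/def2-SVP in the gas phase.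

How far have the bonds come at that saddle point? At the transition state the three forming and breaking bonds stand, on average, at 39% of their change in bond order; under 40% counts as early and over 60% as late, so it is early; the per cent of the stretch measures something else, the place on the way.

Which of the three has moved the most there? At the transition state, N9-O5 is less advanced than O5-O8, and at the transition state, O5-C7 is less advanced than O5-O8.

The path has a single stage.

Do the two breaking bonds, O5-O8 and O5-C7, change together, or one after the other? Along the path O5-O8 changes before O5-C7. O5-O8 reaches half of its change at 37% of the stretch of the path in which the bonds change, and O5-C7 reaches half of its change at 62% of that stretch.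

Now turn back to N9 and O5, and read the same three bonds once more. 96% of the way along the stretch of the path in which the bonds change, the electronic energy at B3LYP-D3(BJ)/def2-SVP in the gas phase lies 23.1 kcal/mol below the complex of the two partners; N9-O5 measures 1.27 Å (bond order 1.23), O5-O8 measures 2.54 Å (0.04), O5-C7 measures 2.12 Å (0.13).

The path goes on beyond the point at 96% of that stretch: the energy there is still 8.7 kcal/mol above the minimum at the product end of the path. The whole step has a reaction energy that comes to -31.8 kcal/mol between the minima at the two ends of the path, in electronic energy at B3LYP-D3(BJ)/def2-SVP in the gas phase.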